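The forecaster thought of the four-membered ring on seeing the two structures. The step as drawn is `CCO[C@H:7]1[CH:1]=[C:9](OC)[C:5]1=O>>CCO/[CH:7]=[CH:1]\[C:9](OC)=[C:5]=O`. The ring of the reactant holds four carbons: C7, which bears the ethoxy group; C1 and C9, joined by the ring double bond, with the methoxy group on C9; and C5, the carbonyl carbon. The bond C5-C7 breaks. C1-C7 rises to a double bond, C5-C9 rises to a double bond, and C9-C1 drops to a single bond. C5 is the central carbon of the ketene in the product, and its oxygen is the former carbonyl oxygen. The ethoxy group stays on C7 and the methoxy group stays on C9. The step drawn here, read from left to right, is an electrocyclic ring opening of a cyclobutenone to a vinylketene.

The forecaster reasoned that the ethoxy and methoxy groups should make this opening easier than that of the bare ring. It argued that the ethoxy oxygen on C7 should act as a strong donor. It pictured that group rotating outward and feeding electron density toward C5, but it mistook the sense of rotation, which must be inward to give the drawn Z product. The methoxy group on C9 was expected to donate into the forming cumulene. Opening the small ring would add a further driving force as the bond stretches. The forecaster concluded that the barrier should lie clearly under that of an unsubstituted cyclobutenone. The forecaster expected C5-C7 to be stretched well beyond a normal single bond at the transition state, but it thought the separation would stay short of that in the product. The donor groups should also make the reaction more exothermic. The forecaster inferred that the transition state should sit somewhat before the midpoint in bond length. The rotation of the ethoxy terminus should by then be substantially underway. The forecaster judged the transition state central overall.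

The calculation now takes up the same questions in turn. The path runs in one stage. The bond to ask about is C5-C7. The optimised structures have a C5-C7 distance of 1.58 Å at the reactant end of the path and a C5-C7 distance of 2.25 Å at the transition state. The forecast of 2.10 Å for C5-C7 is 0.15 Å shorter than the calculated value and counts as a hit.

Lengths alone leave the other bonds unmeasured, and bond orders cover all four. The bond orders are of Wiberg's kind, in the IAO basis and the charges are IAO charges, at B3LYP-D3(BJ)/def2-SVP. The breaking bond retains a bond order of 0.35 for C5-C7 at the transition state. The three remaining bonds of the carbon chain show a bond order of 1.28 for C5-C9, a bond order of 1.31 for C1-C7 and a bond order of 1.34 for C9-C1. C5-C7 stands at 63% of its change in bond order. The blind forecast that the transition state would be central does not hold: this is a late transition state.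

The energy of the step remains. What follows is free energy (harmonic, 1 M) at PBE0-D3(BJ)/def2-SVP on geometries from B3LYP-D3(BJ)/def2-SVP in the gas phase wherever nothing else is named, with each barrier counted from the minimum at the reactant end of the path. For the whole step the calculation gives a 13.1 kcal/mol reaction energy in free energy (harmonic, 1 M) between the minima at the two ends of the path at PBE0-D3(BJ)/def2-SVP//B3LYP-D3(BJ)/def2-SVP in the gas phase. At this level the step is uphill, so the forecaster's expectation of a downhill opening does not hold. The climb comes out as a 37.1 kcal/mol barrier in free energy (harmonic, 1 M) above the minimum at the reactant end of the path at PBE0-D3(BJ)/def2-SVP//B3LYP-D3(BJ)/def2-SVP in the gas phase. The blind forecast of 24.0 kcal/mol for the barrier in free energy (harmonic, 1 M) above the minimum at the reactant end of the path at PBE0-D3(BJ)/def2-SVP//B3LYP-D3(BJ)/def2-SVP in the gas phase lies 13.1 kcal/mol under the calculated value.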